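I begin with the drawing: `[CH:2](=[CH2:1])[C@@H](/C=C/c1ccccc1C(F)(F)F)c1c(Cl)cc(cc1)Cl.c1c(F)ccc(c1)[C:8]#[N+:5][O-:9]>>c1(Cl)c(ccc(c1)Cl)[C@H](/C=C/c1c(cccc1)C(F)(F)F)[C@@H:2]1[O:9][N:5]=[C:8]([CH2:1]1)c1ccc(cc1)F`. C1 is a terminal methylene group, double-bonded to C2. C2 carries one hydrogen and joins a carbon that bears two groups: a dichlorophenyl ring and an alkene with a trifluoromethylphenyl ring on its other carbon. That second alkene has no labelled atoms, so I set it aside. C8 carries a fluorophenyl ring and is triply bonded to N5. N5 carries O9, with the plus charge on N5 and the minus charge on O9.

As drawn, the step is a cycloaddition of a nitrile oxide to a terminal alkene.

Now the bonds. C1-C8 forms. C2-O9 forms. In the product C1-C2 is a single bond and C8-N5 is a double bond. The product holds a five-membered ring.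

What should the barrier be? The forecaster had the drawings, the changing bonds, the method and what was asked, and no number. The forecaster judged the alkene to be unactivated, so it expected no strong polar acceleration. The forecaster assumed a barrier close to that of a simple alkene and nitrile oxide pair. It reasoned that contact between the aromatic rings and the dipole would lower the value somewhat.

What about the two distances? The forecaster pictured an early and mildly asynchronous saddle point. It reasoned that C1 was accessible and that the largest orbital overlap lay there. The forecaster expected a shorter distance for the carbon-carbon bond on those grounds. The oxygen at the substituted carbon C2 should be the more distant partner. Both geometries and energies were obtained with a neural network potential, OrbMol v2. The potential was trained to match ωB97M-V/def2-TZVPD. Geometries and energies both include a correction from a small network trained on related steps at the potential's target DFT level.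

I turn to the saddle point. It has 2.15 Å for C1-C8 and 2.28 Å for C2-O9 at the saddle. The guess of 2.23 Å for C1-C8 turned out 0.08 Å too long. The forecast of 2.42 Å for C2-O9 came out 0.14 Å too long. The product has C1-C8 measuring 1.50 Å in the path's last minimum and C2-O9 measuring 1.44 Å at the path's end.

I want bond orders next. GFN2-xTB supplied the Wiberg bond orders and the charges. The new bonds show a C1-C8 bond order of 0.28 in the transition state and a C2-O9 bond order of 0.19. Inside the partners I find a C1-C2 bond order of 1.67, a C8-N5 bond order of 2.05 and an N5-O9 bond order of 1.37.

How large is the barrier? Barriers are counted from the separate molecules, as gas-phase electronic energy. I get a 9.9 kcal/mol barrier. The blind forecast of 9.0 kcal/mol for the barrier proved 0.9 kcal/mol too low. One initial conformer underlies the barrier.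

Where does the step go? I find an energy change of -53.8 kcal/mol between the separate, relaxed molecules of both sides.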